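The question is how high the barrier of the step below stands, and how far that number differs between three levels of theory on one set of geometries. The step as drawn is `[BH3-:6][NH3+:4].C[C:1](c1ncco1)=[O:8]>>[BH2:6][NH2:4].C[C@H:1](c1ncco1)[OH:8]`. On the left, B6 carries H6 and two other hydrogens and bears a formal negative charge; its neighbour N4 carries H4 and two other hydrogens and bears a formal positive charge. In the other molecule, C1 is a carbonyl carbon: it is double-bonded to O8 and carries a methyl group and a five-membered ring with one nitrogen and one oxygen, joined through the ring carbon that lies between those two heteroatoms. As drawn, from left to right, this step is a transfer of two hydrogens from an amine borane to a carbonyl group. Reading the two sides against each other, B6-H6 and H4-N4 break, while H6-C1 and H4-O8 form, and C1-O8 drops to a single bond.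

Two questions stay open from the structures alone. How high does the saddle point of this step stand? How far does that number differ when the level of theory changes on the same geometries? The saddle point and the minima on both sides were optimised at B3LYP-D3(BJ)/def2-SVP, and each other level in this answer is a single point on those geometries. Unless something else is named, an energy here is an electronic energy at B3LYP-D3(BJ)/def2-SVP in the gas phase, and a barrier is counted from the separated molecules. For the optimised structures, the calculation finds a barrier of 1.6 kcal/mol in electronic energy above the separated molecules at B3LYP-D3(BJ)/def2-SVP in the gas phase. Over the whole step, it yields a -19.4 kcal/mol reaction energy in electronic energy between the separate, relaxed molecules of the two sides at B3LYP-D3(BJ)/def2-SVP in the gas phase. A second starting point is the minimum in which the two molecules lie together, and from there the climb to the saddle point is a barrier of 14.8 kcal/mol in electronic energy above the complex of the two partners at B3LYP-D3(BJ)/def2-SVP in the gas phase. Counted from the complex of the two partners the barrier in electronic energy at B3LYP-D3(BJ)/def2-SVP in the gas phase is 13.2 kcal/mol higher than counted from the separated molecules. The depth of the complex is no sharp number here: in a double-zeta basis close partners borrow each other's basis functions, and that lowers both the complex and the transition state by a few kcal/mol against the separated molecules.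

Now the other levels, which take the very same structures. What does each of them give? Take B3LYP/6-31G(d) to begin with. The saddle point there comes out with a barrier of 10.2 kcal/mol in electronic energy above the separated molecules at B3LYP/6-31G(d)//B3LYP-D3(BJ)/def2-SVP in the gas phase. For the two sides of the step, this single point yields a -15.9 kcal/mol reaction energy in electronic energy between the separate, relaxed molecules of the two sides at B3LYP/6-31G(d)//B3LYP-D3(BJ)/def2-SVP in the gas phase. In electronic energy in the gas phase, the change from B3LYP-D3(BJ)/def2-SVP to B3LYP/6-31G(d)//B3LYP-D3(BJ)/def2-SVP raises the barrier, counted from the separated molecules, by 8.6 kcal/mol. Then comes M06-2X/6-31G(d). Its single point on the saddle point yields a barrier of 5.2 kcal/mol in electronic energy above the separated molecules at M06-2X/6-31G(d)//B3LYP-D3(BJ)/def2-SVP in the gas phase. For the two sides of the step, the same level has a -19.9 kcal/mol reaction energy in electronic energy between the separate, relaxed molecules of the two sides at M06-2X/6-31G(d)//B3LYP-D3(BJ)/def2-SVP in the gas phase. In electronic energy in the gas phase, the change from B3LYP-D3(BJ)/def2-SVP to M06-2X/6-31G(d)//B3LYP-D3(BJ)/def2-SVP raises the barrier, counted from the separated molecules, by 3.6 kcal/mol.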